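The forecaster reasoned from `Fc1cc(F)cc(-c2cc[n:5]cc2)c1.[CH2:1]1[O:2][O:9]1>>Fc1cc(F)cc(-c2cc[n+:5]([O-:2])cc2)c1.[CH2:1]=[O:9]` that the lone pair on N5 should attack O2 of the ring along the axis of the O2-O9 bond. As drawn, from left to right, this step is an oxidation of a pyridine at nitrogen to its N-oxide by a dioxirane. Partner A is `Fc1cc(F)cc(-c2cc[n:5]cc2)c1`, which bears N5, and partner B is `[CH2:1]1[O:2][O:9]1`, which bears C1, O2 and O9. Partner A carries the difluorophenyl group on the ring carbon opposite N5. Partner B is a ring of three atoms, one carbon and two oxygens. Its carbon, C1, bears two hydrogens. As drawn, N5-O2 forms, while O2-O9 and O2-C1 both break. O2 leaves the ring to stay on N5, and C1 and O9 remain joined as formaldehyde, with O9-C1 rising to a double bond.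

The forecaster pictured N5-O2 formation and O2-O9 rupture as the main motions at the saddle point. It reasoned that O2-C1 would remain essentially intact there and would let go only on the far side as the carbonyl formed. The forecaster concluded that O2-C1 should be slightly stretched from a normal single bond and that N5-O2 should still be long. The difluorophenyl group was thought to dampen the lone pair on N5 and to raise the barrier a little. The forecaster argued that the unsubstituted ring should be reactive at its weak oxygen-oxygen bond. The forecaster expected the opening of the ring and the new carbonyl to make the step strongly exothermic. It concluded that such a step should have an early transition state and put a figure on the barrier from these arguments.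

The geometry of the saddle point comes next. The new bond of the N-oxide has N5-O2 measuring 1.27 Å at the product end of the path, set against N5-O2 measuring 1.77 Å at the transition state. The forecast of 2.00 Å for N5-O2 was 0.23 Å too long. Inside the ring, the optimised structures have O2-O9 measuring 1.49 Å at the reactant end of the path and O2-O9 measuring 1.95 Å at the transition state. The carbon side of O2 shows O2-C1 measuring 1.38 Å at the reactant end of the path and O2-C1 measuring 1.45 Å at the transition state. The forecast of 1.42 Å for O2-C1 was 0.03 Å too short, which counts as a hit.

To describe how far each bond has come, the charges are IAO charges and the bond orders are of Wiberg's kind, in the IAO basis, at B3LYP-D3(BJ)/def2-SVP. The same structure carries a bond order of 0.51 for N5-O2 at the transition state, a bond order of 0.44 for O2-O9 and a bond order of 0.83 for O2-C1. The link between C1 and O9 shows a bond order of 1.19 for O9-C1. In terms of progress, N5-O2 stands at 41% of its change in bond order, and O2-O9 stands at 56% of its change in bond order. O2-C1 stands at 14% of its change in bond order. On average the three forming and breaking bonds stand at 37% of their change in bond order. On the character of the saddle point, the blind forecast that the transition state would be early holds: the saddle point is early. Along the path O2-O9 changes before O2-C1.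

Charge shifts as well. N5 carries a charge of -0.29 e on N5 at the reactant end of the path and then a charge of -0.01 e on N5 at the transition state. O9 carries a charge of -0.23 e on O9 at the reactant end of the path and then a charge of -0.48 e on O9 at the transition state. Between the two molecules, partner A has given up 0.48 e of charge at the transition state, and partner B has taken up 0.48 e of charge at the transition state.

For the energies, here the level is ωB97M-V/def2-TZVP//B3LYP-D3(BJ)/def2-SVP in the gas phase, energies are told in electronic energy and a barrier is measured from the separated molecules, save where something else is named. The frontier orbitals offer one further comparison. The gap from the HOMO of partner A to the LUMO of partner B at B3LYP-D3(BJ)/def2-SVP, 6.3 eV, is larger than the gap from the HOMO of partner B to the LUMO of partner A at B3LYP-D3(BJ)/def2-SVP, 5.8 eV. The climb to the saddle point can be split between the two partners. The electronic distortion energy of partner A at B3LYP-D3(BJ)/def2-SVP in the gas phase, 1.5 kcal/mol, is smaller than that of partner B, 33.1 kcal/mol. The 1.5 kcal/mol of electronic energy to distort partner A, the 33.1 kcal/mol of electronic energy to distort partner B and the electronic interaction energy of -23.9 kcal/mol between them add up to the barrier of 10.7 kcal/mol in electronic energy above the separated molecules at B3LYP-D3(BJ)/def2-SVP in the gas phase. The step as a whole comes to a -27.0 kcal/mol reaction energy in electronic energy between the separate, relaxed molecules of the two sides at ωB97M-V/def2-TZVP//B3LYP-D3(BJ)/def2-SVP in the gas phase. For the climb itself, the calculation gives a 21.4 kcal/mol barrier in electronic energy above the separated molecules at ωB97M-V/def2-TZVP//B3LYP-D3(BJ)/def2-SVP in the gas phase. The blind forecast of 12.0 kcal/mol for the barrier in electronic energy above the separated molecules at ωB97M-V/def2-TZVP//B3LYP-D3(BJ)/def2-SVP in the gas phase was 9.4 kcal/mol too low.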